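I take the step as drawn, substrate first and pyridone second: `S[C@@H](C(=O)O)[C@](O)(C(O)=O)C[C@]([NH2+:6]CCC)([O-:7])OC.c1c[c:5](=[O:4])[nH:3]cc1>>O[C@](C[C@@]([OH:7])([NH:6]CCC)OC)(C(O)=O)[C@@H](S)C(=O)O.c1ccc[n:3][c:5]1[OH:4]`.

The forecaster thought first of the charge pair in the substrate. It reasoned that nothing would stabilise that separation here. It expected O7 to be a very strong base and the ammonium on N6 to be a strong acid. Neutralising the pair should release much more energy than moving the pyridone to its hydroxy tautomer would cost. The forecaster pictured a tightly bound reactant. Both protons should then have little distance to cover. Free energy corrections might shave the climb further. The forecaster concluded that the barrier should be low.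

Then the shape of the saddle point. The forecaster judged O7 to be the stronger driving partner. It expected H3 to move first and to sit largely on O7 in the transition structure. It expected the ring to develop pyridonate character, and that should pull H6 off N6. The N6-H6 bond should be clearly stretched at the saddle point. H6 should stop short of full transfer there. The forecaster reasoned that the ammonium would give up its proton later.

Now the calculation. The drawn change is plain. N6-H6 and N3-H3 break. O7-H3 and H6-O4 form. The step is a proton relay by way of 2-pyridone which converts a zwitterionic tetrahedral adduct into the neutral one. Behind structures and energies stands OrbMol v2, which is a neural network potential. Energies are gas-phase free energy (low modes treated after Grimme, 298 K, 1 atm), measured from the starting minimum, save where noted; at the start of the path the molecules lie together as one complex.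

How high is the climb? The computation yields a barrier of 1.6 kcal/mol. The blind guess of 2.5 kcal/mol for the barrier lay 0.9 kcal/mol too high. Next comes a -4.9 kcal/mol reaction energy, between the minima at either end, with the products together as one complex. The path was traced from one initial conformer.

Now H3, the proton that leaves the ring. N3 holds it in the reactant, with N3-H3 measuring 1.05 Å at the reactant end. At the transition state I see an N3-H3 distance of 1.29 Å at the saddle and an O7-H3 distance of 1.19 Å at the saddle. The guess of 1.08 Å for O7-H3 ended up 0.11 Å too short. The product has O7-H3 of length 0.99 Å at the end of the path.

I want a second measure of how far these bonds have changed. GFN2-xTB supplied the bond orders, of Wiberg's kind. For this proton the optimised saddle point has a bond order of 0.42 for N3-H3 in the transition structure and a bond order of 0.44 for O7-H3. The two bonds around H6 show a bond order of 0.23 for H6-O4 and a bond order of 0.66 for N6-H6. C5 carries O4, and there I read a bond order of 1.37 for O4-C5.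

Now the oxygen that takes H6. H6-O4 at the saddle, 1.44 Å, is longer than O7-H3, 1.19 Å. The product has H6-O4 at 1.00 Å in the path's last minimum.

That leaves N6-H6. The reactant has N6-H6 of length 1.05 Å at the reactant end. The transition state has N6-H6 measuring 1.12 Å at the saddle. The forecast of 1.20 Å for N6-H6 turned out 0.08 Å too long. The potential imitates ωB97M-V with def2-TZVPD. One shift fitted to DFT on similar steps lowered the energy of the saddle point by three tenths of a kcal/mol.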